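`C=C/[CH:6]=[N+:4](/C)[CH2-:1].COC(=O)C[C:2]#[CH:7]`

A: Can you walk me through how these two molecules join into one ring?

B: Let us begin with the ring of atoms in which the bonds change. It holds five atoms: C1, N4 and C6 from one molecule, C2 and C7 from the other. Here is the reaction as drawn: `C=C/[CH:6]=[N+:4](/C)[CH2-:1].COC(=O)C[C:2]#[CH:7]>>C=C[C@@H:6]1[N:4](C)[CH2:1][CH:7]=[C:2]1CC(=O)OC`. As drawn, from left to right, this step is a 1,3-dipolar cycloaddition of an azomethine ylide to an alkyne.

Read the left partner along its chain. C1 is a methylene end that bears the formal negative charge, and it is bonded to N4. N4 bears the formal positive charge and a methyl group, and a double bond joins it to C6. C6 bears a vinyl group. The right partner has a triple bond between C2 and C7. C7 is the terminal carbon with its hydrogen, and C2 bears a methylene link to the ester group.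

Now read the drawn product. C6 is joined to C2 and C1 is joined to C7, so a ring closes with N4 between C1 and C6. Two bonds form: C6-C2 and C1-C7. C6-N4 drops to a single bond. C2-C7 is drawn triple on the left and double on the right. Both formal charges are gone. In the ring, N4 keeps its methyl group, C6 keeps its vinyl group, and C2 keeps its link to the ester group.

Two conventions come next. For the energies, unless something else is named, barriers are counted from the complex of the two partners and given in electronic energy, in the gas phase, at B3LYP-D3(BJ)/def2-SVP. For the bonds, the bond orders are of Wiberg's kind, in the IAO basis and the charges are IAO charges.

Where does the transition state lie? 25% of the stretch of the path in which the bonds change lies before the transition state.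

Now look at the atoms that are to bond, C6 with C2 and C1 with C7. Once 25% of the stretch of the path in which the bonds change lies behind, the electronic energy at B3LYP-D3(BJ)/def2-SVP in the gas phase has come to 5.7 kcal/mol above the complex of the two partners; C6-C2 measures 2.64 Å (bond order 0.16), C1-C7 measures 2.28 Å (0.29).

How high is the barrier? The calculation arrives at a barrier that comes to 5.7 kcal/mol above the complex of the two partners, in electronic energy at B3LYP-D3(BJ)/def2-SVP in the gas phase. Beside it stands a barrier that comes to 7.1 kcal/mol above the complex of the two partners, in electronic energy at ωB97M-V/def2-TZVP//B3LYP-D3(BJ)/def2-SVP in the gas phase.

Where does the transition state stand when it is judged by the bonds themselves? Judged by how far the bond changes have come at the transition state, 21% on average (under 40% early, over 60% late), the transition state is early; the per cent of the stretch says where it lies on the way, which is another measure. Along the path the bonds change in one stage.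

Return to C6-C2 and C1-C7, the two bonds that close the ring. Once 98% of the stretch of the path in which the bonds change lies behind, the electronic energy at B3LYP-D3(BJ)/def2-SVP in the gas phase has come to 55.7 kcal/mol below the complex of the two partners; C6-C2 measures 1.65 Å (bond order 0.90), C1-C7 measures 1.54 Å (0.99). From the point at 98% of that stretch the energy has 13.3 kcal/mol yet to fall to the minimum at the product end of the path. For this step the calculation gives a reaction energy that comes to -69.0 kcal/mol between the minima at the two ends of the path, in electronic energy at B3LYP-D3(BJ)/def2-SVP in the gas phase.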